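`FC(F)(F)[C:4]#[N+:6][N-:3]c1ccccc1.c1coc([C:9]#[N:1])n1`

We begin with the ring of five reacting atoms: C4, N6 and N3 of `FC(F)(F)C#[N+][N-]c1ccccc1`, C9 and N1 of the cyano group in `N#Cc1ncco1`. On the board the oxazol-2-yl member stands as `FC(F)(F)[C:4]#[N+:6][N-:3]c1ccccc1.c1coc([C:9]#[N:1])n1>>FC(F)(F)[c:4]1[n:6][n:3](-c2ccccc2)[c:9](-c2ncco2)[n:1]1`. In the left-hand molecule C4 is triply bonded to N6, N6 is drawn with a plus sign and N3 with a minus sign, and there is a phenyl group on N3 and a trifluoromethyl group on C4. In the cyano group C9 is triply bonded to N1. Two bonds form, C4-N1 and N3-C9, and the drawn product is a ring of three nitrogens and two carbons.

Now the one change. The methoxymethyl member replaces `[N:1]#[C:9]c1ncco1` with `COC[C:9]#[N:1]`, and everything else on the board stays as it was. The oxazol-2-yl group is a ring of five atoms, joined to C9 through the carbon between its oxygen and nitrogen. The methoxymethyl group is a chain: a methylene on C9, then oxygen, then a methyl group. Either way the varied group stands directly on C9, an atom that gains a bond in this step, and two bonds from N1, which gains one too.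

Three questions go on the board. How high is the barrier with each group? What differs at the transition state, at C9 and across the ring? And where does each step end?

Before any energy we fix our terms: here the level is ωB97M-V/def2-TZVP//B3LYP-D3(BJ)/def2-SVP in the gas phase, energies are told in electronic energy and a barrier is measured from the separated molecules, save where something else is named. With the group changed on C9, from the oxazol-2-yl member to the methoxymethyl member the barrier in electronic energy above the separated molecules at ωB97M-V/def2-TZVP//B3LYP-D3(BJ)/def2-SVP in the gas phase goes down by 1.7 kcal/mol, from 7.6 kcal/mol to 5.9 kcal/mol. Beside it we write that the barrier in electronic energy above the separated molecules at B3LYP-D3(BJ)/def2-SVP in the gas phase for the oxazol-2-yl member, 3.3 kcal/mol, is higher than that for the methoxymethyl member, 2.2 kcal/mol.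

Now we go to the transition states, and we need our terms again: by bond order is meant the Wiberg bond order in the IAO basis, by charge the IAO charge, at B3LYP-D3(BJ)/def2-SVP. For the place on the path, the transition state is early in both members. The bond to ask about next is N3-C9, on the atom carrying the group, and then C4-N1. The two members are about the same in the mean share of their change in bond order that the two forming bonds have made, the charge on C4, the charge on N3 and the charge on C9, all at the transition state.

One reacting atom is still open: N1, the partner of C9 in the cyano group and the atom taking up C4-N1. What charge sits there in each member? The charge on N1 at the transition state of the oxazol-2-yl member, -0.18 e, is more positive than that at the transition state of the methoxymethyl member, -0.23 e. How evenly do the two new bonds change in each transition state? The synchronicity at the transition state of the oxazol-2-yl member, 0.59, is smaller than that at the transition state of the methoxymethyl member, 0.66.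

At the end of the path stands the product ring. The reaction energy in electronic energy between the separate, relaxed molecules of the two sides at ωB97M-V/def2-TZVP//B3LYP-D3(BJ)/def2-SVP in the gas phase for the oxazol-2-yl member, -88.4 kcal/mol, and that for the methoxymethyl member, -87.9 kcal/mol, are about the same.

Does the charge on N1 go along with the barrier here?

In this pair the lower barrier in electronic energy above the separated molecules at ωB97M-V/def2-TZVP//B3LYP-D3(BJ)/def2-SVP in the gas phase goes with the more negative charge on N1 at the transition state.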